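`C[c:5]1o[c:4](C)[cH:7][cH:9]1.NC(=O)[CH:3]=[CH2:8]`

Two bonds have to be made: C5-C8 forms and C4-C3 forms. None has to be broken outright. The partners are the furan `Cc1ccc(C)o1`, which carries a methyl group on each carbon next to the ring oxygen, and the alkene `[CH2:8]=[CH:3]C(N)=O`, which bears a primary amide group on C3. With labels the step is `C[c:5]1o[c:4](C)[cH:7][cH:9]1.NC(=O)[CH:3]=[CH2:8]>>C[C@@:5]12O[C@@:4](C)([CH:7]=[CH:9]1)[C@@H:3](C(N)=O)[CH2:8]2`.

What happens to the remaining bonds of the reacting atoms? C5-C9 drops to a single bond, and C7-C4 drops to a single bond. C9-C7 rises to a double bond. C8-C3 drops to a single bond. The product `C[C@:5]12[CH:9]=[CH:7][C@:4](C)(O1)[C@@H:3](C(N)=O)[CH2:8]2` keeps the oxygen as a bridge between C5 and C4.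

What shape does the saddle point have? The reacting atoms C5, C9, C7, C4, C3 and C8 form a ring of six atoms there, and the approach is endo. The saddle point and the minima on both sides were optimised at B3LYP-D3(BJ)/def2-SVP in the gas phase; each further level is a single point on those structures.

How high is the barrier, and how does the number differ once another level is applied to these same structures? A convention comes before any energy: what follows is electronic energy at B3LYP-D3(BJ)/def2-SVP in the gas phase wherever nothing else is named, with each barrier counted from the separated molecules.

What does the change to PBE0-D3(BJ)/def2-TZVP do? In the calculation, set against B3LYP-D3(BJ)/def2-SVP, PBE0-D3(BJ)/def2-TZVP//B3LYP-D3(BJ)/def2-SVP moves the barrier, counted from the separated molecules, by 0.3 kcal/mol, which counts as about the same, both in electronic energy in the gas phase.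

And the change to ωB97X-D/def2-TZVP? Here, set against B3LYP-D3(BJ)/def2-SVP, ωB97X-D/def2-TZVP//B3LYP-D3(BJ)/def2-SVP raises the barrier, counted from the separated molecules, by 5.9 kcal/mol, both in electronic energy in the gas phase.

Which barriers stand behind these two shifts? Taking the levels in that order, with the saddle point and the minima on both sides kept as optimised at B3LYP-D3(BJ)/def2-SVP, the barrier in electronic energy above the separated molecules in the gas phase comes to 12.9 kcal/mol at B3LYP-D3(BJ)/def2-SVP, 12.6 kcal/mol at PBE0-D3(BJ)/def2-TZVP and 18.8 kcal/mol at ωB97X-D/def2-TZVP.

What does the step give back at each level? At the geometry's own level the computation yields a reaction energy in electronic energy between the separate, relaxed molecules of the two sides at B3LYP-D3(BJ)/def2-SVP in the gas phase that comes to -10.6 kcal/mol. Next comes a reaction energy in electronic energy between the separate, relaxed molecules of the two sides at PBE0-D3(BJ)/def2-TZVP//B3LYP-D3(BJ)/def2-SVP in the gas phase that comes to -15.2 kcal/mol. The third level has a reaction energy in electronic energy between the separate, relaxed molecules of the two sides at ωB97X-D/def2-TZVP//B3LYP-D3(BJ)/def2-SVP in the gas phase that comes to -11.9 kcal/mol.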